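`O=c1o[cH:3][cH:2][cH:6][c:9]1C(F)(F)F.[CH:8]#[CH:1]>>O=C1O[C@H:3]2[CH:2]=[CH:6][C@:9]1(C(F)(F)F)[CH:8]=[CH:1]2`

`O=c1o[cH:3][cH:2][cH:6][c:9]1C(F)(F)F.c1csc([C:8]#[CH:1])c1>>O=C1O[C@H:3]2[CH:2]=[CH:6][C@:9]1(C(F)(F)F)[C:8](c1cccs1)=[CH:1]2`

One class holds both reactions shown: taken from left to right as drawn, either one is a Diels-Alder reaction of a 2-pyrone with an alkyne.

Both reactions start from one and the same pyrone: a six-membered ring with one oxygen and a carbonyl carbon beside that oxygen. A trifluoromethyl group stands on C9 of this ring. Both also end in a single molecule made from two.

In the hydrogen member, the pyrone meets the alkyne `[CH:8]#[CH:1]`, with one hydrogen on C8 and one on C1. The right-hand side is `O=C1O[C@H:3]2[CH:2]=[CH:6][C@:9]1(C(F)(F)F)[CH:8]=[CH:1]2`. In the 2-thienyl member, the pyrone meets the alkyne `c1csc([C:8]#[CH:1])c1`, with a hydrogen on C1. The right-hand side is `O=C1O[C@H:3]2[CH:2]=[CH:6][C@:9]1(C(F)(F)F)[C:8](c1cccs1)=[CH:1]2`.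

Reading across the arrow, the changes are identical in the two members. C9-C8 and C3-C1 are new bonds on the right-hand side. The carbonyl carbon and the ring oxygen now form a bridge between C3 and C9. C6-C2 rises to a double bond, while C9-C6 and C2-C3 each drop to a single bond. C8-C1, a triple bond on the left-hand side, is a double bond on the right-hand side.

One group separates the two members, and it stands on C8: a hydrogen in the hydrogen member, and in the 2-thienyl member a five-membered sulfur ring, joined through the carbon beside its sulfur. On the left-hand side, this group stands on an alkyne carbon. On the right-hand side, it stands on that same carbon, directly on one end of the new bond C9-C8, and C9 carries the trifluoromethyl group.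

Two reaction energies within 1.0 kcal/mol of each other are too close to call; otherwise the more negative one is named as the lower; the four numbers rest on the structures optimised at B3LYP-D3(BJ)/def2-SVP, on which the harmonic frequencies are computed at the same level; neither the level nor the medium changes: each number is a reaction energy at B3LYP-D3(BJ)/def2-SVP in the gas phase; for both members the reaction energy is taken between the separate, relaxed molecules of the two sides, right-hand side less left-hand side; free energy is meant at 298.15 K, with each molecule as an ideal gas at 1 atm; both reactions join two molecules into one; the entropy lost with the free motion of two molecules enters only the free energy, with a plus sign.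

The reaction energies in electronic energy are -38.8 kcal/mol (the hydrogen member) and -34.7 kcal/mol (the 2-thienyl member), so that the hydrogen member lies 4.1 kcal/mol lower.

For the reaction energy in free energy the calculation returns -22.6 kcal/mol for the hydrogen member and -16.1 kcal/mol for the 2-thienyl member; the difference comes to 6.5 kcal/mol, and the lower value belongs to the hydrogen member.

On paper, the 2-thienyl member's reaction forwards and the hydrogen member's backwards add up to an exchange, whose energy is the 2-thienyl member's reaction energy less the hydrogen member's.

The step from electronic energy to free energy changes the reaction energy of the hydrogen member by +16.2 kcal/mol and that of the 2-thienyl member by +18.6 kcal/mol; with its sign, the difference is +4.1 kcal/mol before and +6.5 kcal/mol after the change, 2.4 kcal/mol apart.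

In this class, where 533 pairs of 315 reactions are counted, the median shift of a reaction energy is 17.9 kcal/mol in size, the median change of a difference 0.6 kcal/mol; eight in ten differences change by 1.9 kcal/mol or less; a lower member can be named in electronic energy in 414 pairs: in free energy the same member is lower in 359, the other in 2, and the call is too close in 53; that count includes this pair.

In the case of one more pair from this class, carry the difference in electronic energy over unchanged; eight times out of ten the difference in free energy lies within 1.9 kcal/mol of that; in 359 of the 414 ranked pairs the lower member stays the same; the 0.6 kcal/mol of a difference compares with 17.9 kcal/mol for a reaction energy on its own: at least double; whether the harmonic treatment is right in itself, these counts do not say.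

The rule, applied to this pair, misses by 2.4 kcal/mol, outside the 1.9 kcal/mol allowed; the ranking is the same both times: the hydrogen member lies lower in electronic energy and in free energy.

How often such an estimate holds was counted on some computed cases of the class; for further cases it may hold less often.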